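Look first at the groups in this reaction as drawn: `COC(=O)[C:6]1=[C:11](OC(F)(F)F)[C@@H:4]2[CH:3]=[CH:2][C@H:5]1[CH2:9][CH2:1]2>>COC(=O)[c:6]1[c:11](OC(F)(F)F)[cH:4][cH:3][cH:2][cH:5]1.[CH2:9]=[CH2:1]`. As drawn, from left to right, this step is a retro-Diels-Alder loss of an alkene from a bicyclooctadiene to an arene. What sits on the reacting atoms? C6 carries the methyl ester group, joined through its carbonyl carbon, and its ring neighbour C11 carries the trifluoromethoxy group, joined through oxygen. C11-C6 is one of the two double bonds of the reactant. C2-C3 is the other, and C2 and C3 each bear one hydrogen and no further group. What links these two double bonds? Two bridgehead carbons, C4 and C5, each of which bears one hydrogen. C4 is bonded to C11, C3 and C1, and C5 is bonded to C6, C2 and C9. The third bridge between them is made of C1 and C9, two methylene carbons joined by a single bond, with no substituent on either. Three two-carbon bridges between C4 and C5 make up the bicyclic frame, and the ester group and the trifluoromethoxy group both stand on one of these bridges. Which bonds change? Two single bonds break, C4-C1 and C5-C9, and these are the bonds that tie the methylene bridge to the bridgeheads. C9-C1 rises to a double bond, and this pair of carbons leaves as ethene. In the same step C4-C11, C4-C3, C6-C5 and C5-C2 gain double-bond character, while C11-C6 and C2-C3 give up double-bond character. What is new in the product? A benzene ring made of C6, C11, C4, C3, C2 and C5, with the ester group on C6, the trifluoromethoxy group on C11 and a hydrogen on each of the other four carbons. Gas phase, electronic energies, barriers from the reactant at its lowest located minimum; the geometries come from B3LYP-D3(BJ)/def2-SVP. -2.6 kcal/mol: by so much this step's barrier moves from B3LYP-D3(BJ)/def2-SVP, 29.2 kcal/mol, to B3LYP-D3(BJ)/def2-TZVP, 26.6 kcal/mol. The 78 steps of its class computed alike show -2.5 kcal/mol in the median for that change, eight of ten between -2.8 kcal/mol and -2.1 kcal/mol: this step lies inside that span. A next step of this class computed alike: its barrier at B3LYP-D3(BJ)/def2-SVP plus the class's median, give or take 0.4 kcal/mol, is what to expect at B3LYP-D3(BJ)/def2-TZVP: it held in eight of ten or more of these steps. This step's own sum, 26.7 kcal/mol, misses its barrier at B3LYP-D3(BJ)/def2-TZVP by 0.1 kcal/mol: within the allowance. With the geometries unchanged, a better level, ωB97M-V/def2-TZVP, gives this step a barrier of 35.4 kcal/mol.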